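`CC(C)[N:2]=[C:3]=O.N=[CH2:9]`

How far apart are the two barriers that one saddle point of this step can be given, and what margin do I keep for a further step of the same class?

The bonds change in a ring of four reacting atoms at the saddle point, N2, C3, C9 and H9, and the reaction as drawn is `CC(C)[N:2]=[C:3]=O.N=[CH2:9]>>[H]/N=[CH:9]\[C:3](=O)[NH:2]C(C)C`. In this step, as in every member of its class, a carbon-carbon bond forms, a hydrogen-nitrogen bond forms, a carbon-hydrogen bond breaks and a carbon-nitrogen double bond becomes a single bond; the members are steps that start from two molecules, all from a public data set and recomputed here. In the steps of one class the same bonds change and the same ones share an atom; the members have at most 10 non-hydrogen atoms.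

Take the molecules one at a time. One is isopropyl isocyanate. Its N2 bears the isopropyl group, a secondary carbon with two methyl groups, and a double bond to C3, and C3 also bears a double bond to oxygen. The other molecule is methanimine. Its carbon C9 bears two hydrogens, one of them H9, and a double bond to a nitrogen with one hydrogen of its own.

Now the changes between the named atoms. The new bond C3-C9 joins the isocyanate carbon to the imine carbon. The C9-H9 bond breaks, and the new N2-H9 bond forms on the nitrogen that bears the isopropyl group. N2-C3 drops to a single bond. What is new in the product is an amide linkage: C3 is now a carbonyl carbon bonded to C9 and N2, N2 bears the former H9 and the isopropyl group, and C9 bears one hydrogen.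

B3LYP-D3(BJ)/def2-SVP for energies, geometries and harmonic frequencies alike, ideal gases at 298.15 K and 1 atm each; in this class two molecules meet at the saddle point, and barriers count from the separated molecules. From electronic to Gibbs free energy a barrier adds three changes: zero-point energy, thermal enthalpy, and entropy times minus the temperature. +9.4 kcal/mol: that is the correction of this step, whose barrier is 62.4 kcal/mol in electronic energy and 71.8 kcal/mol in free energy. At the saddle point the two partners travel and tumble as one body; the free motion that is lost shows in the entropy term, +12.1 kcal/mol by itself. The class is counted over 75 steps: their median correction is +9.0 kcal/mol, and four in five of them fall between +7.4 kcal/mol and +11.2 kcal/mol; the step told here lies inside that range. The rule to carry over: electronic barrier plus 9.0 kcal/mol gives the barrier in free energy, within 2.2 kcal/mol for at least four in five counted steps. On this step the rule predicts 71.4 kcal/mol, the calculation finds 71.8 kcal/mol, 0.4 kcal/mol away, inside the margin.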